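Question: the nitrile oxide `N#C[C:2]#[N+:1][O-:3]` and the chloroenone `O=C1CCC[CH:7]=[C:6]1Cl` can join in two orientations; which bonds does each orientation make, what does each transition state look like, and how high is each barrier?

Both paths start from the same two molecules and use the same five reacting atoms. From the nitrile oxide these are C2, N1 and O3. C2 carries the cyano group and O3 carries the formal negative charge. From the enone they are C6 and C7, the two carbons of the ring double bond. C6 bears the chlorine and is attached to the carbonyl carbon, while C7 bears a hydrogen and is attached to a methylene group. In each path two new bonds close a ring of five atoms onto the six-membered carbocycle, one bond from C2 and one from O3. In the drawn products, C2-N1 drops to a double bond and C6-C7 drops to a single bond. The carbonyl, cyano and chloro groups are carried through as drawn.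

The fork lies in which end of the nitrile oxide meets which alkene carbon. On path 2, C2-C6 forms and O3-C7 forms, giving `N#C[C:2]1=[N:1][O:3][C@H:7]2CCCC(=O)[C@@:6]12Cl`, where the chlorinated carbon is joined to carbon. On path 1, C2-C7 forms and O3-C6 forms, giving `N#CC1=NO[C@]2(Cl)C(=O)CCC[C@H]12`, where the chlorinated carbon is joined to oxygen. Three things are open. How long are the new bonds at each saddle point? Do the two bonds of one path advance evenly? How do the barriers compare?

For the geometry of path 2, the optimised structure has lengths of 2.22 Å for C2-C6 and 2.23 Å for O3-C7 at the transition state of path 2. For path 1 it has lengths of 2.14 Å for C2-C7 and 2.50 Å for O3-C6 at the transition state of path 1.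

Lengths of a carbon-carbon and a carbon-oxygen contact are different kinds of quantity, and progress is read from bond orders; by bond order is meant the Wiberg bond order in the IAO basis, at B3LYP-D3(BJ)/def2-SVP. In that measure, at the transition state of path 2, C2-C6 and O3-C7 are about equally far along. On the other path, at the transition state of path 1, O3-C6 is less advanced than C2-C7. Put into a single index, the synchronicity at the transition state of path 1, 0.65, is smaller than that at the transition state of path 2, 0.98. How far has bond making come overall? Here the mean share of their change in bond order that the two forming bonds have made at the transition state of path 2, 28%, and that at the transition state of path 1, 25%, are about the same, and the transition state is early in both paths.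

Now the energies, with the convention stated once: barriers are counted from the separated molecules; unless something else is named they are given in electronic energy, in the gas phase, at ωB97M-V/def2-TZVP//B3LYP-D3(BJ)/def2-SVP. From the common zero, the barrier in electronic energy above the separated molecules at ωB97M-V/def2-TZVP//B3LYP-D3(BJ)/def2-SVP in the gas phase on path 2, 14.1 kcal/mol, and that on path 1, 13.2 kcal/mol, are about the same. As a difference, the barrier in electronic energy above the separated molecules at ωB97M-V/def2-TZVP//B3LYP-D3(BJ)/def2-SVP in the gas phase of path 1 and that of path 2 lie 0.9 kcal/mol apart, which counts as about the same. For the verdict on the fork, path 1 and path 2 lie too close to name a winner.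

Two further comparisons complete the answer. For the products, the reaction energy in electronic energy between the separate, relaxed molecules of the two sides at ωB97M-V/def2-TZVP//B3LYP-D3(BJ)/def2-SVP in the gas phase on path 1, -47.2 kcal/mol, is lower than that on path 2, -45.3 kcal/mol. With the method used for the geometries themselves, the barrier in electronic energy above the separated molecules at B3LYP-D3(BJ)/def2-SVP in the gas phase on path 1, 9.0 kcal/mol, is lower than that on path 2, 10.7 kcal/mol.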